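Start with the groups on the alkene `C[C:6](c1ccc(F)cc1)=[CH2:8]`: C6 carries a methyl group and a para-fluorophenyl ring, and C8 is a plain methylene end with two hydrogens. Its partner `[CH2:1]=[O+:5][O-:2]` is a carbonyl oxide with two hydrogens on C1, a plus charge on the middle oxygen O5 and a minus charge on the end oxygen O2. On the other side of the arrow stands `C[C@@:6]1(c2ccc(F)cc2)[CH2:1][O:5][O:2][CH2:8]1`. As drawn, from left to right, this step is a 1,3-dipolar cycloaddition of a carbonyl oxide to an alkene.

The product is a single molecule, a saturated five-membered ring of three carbons and two neighbouring oxygens. Two new bonds are drawn: C1-C6 forms between the carbon of the carbonyl oxide and the substituted alkene carbon, and O2-C8 forms between the end oxygen and the methylene end. No bond is broken outright in the drawing: the two double bonds, C1-O5 and C6-C8, each drop to a single bond. Both formal charges are gone from the product. C6 now has four carbon neighbours: the methyl carbon, the attached carbon of the fluorophenyl ring, C1 and C8.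

Only the level of the energy changes: the geometries are those of B3LYP-D3(BJ)/def2-SVP; by reaction energy is meant the difference between the separate, relaxed molecules of the two sides; the energies are electronic, in the gas phase. This step's reaction energy is -63.1 kcal/mol at B3LYP-D3(BJ)/def2-SVP and -67.3 kcal/mol at ωB97M-V/def2-TZVP; the shift is -4.2 kcal/mol. Over 241 counted steps of this class, the median shift is -4.2 kcal/mol, with eight of ten between -5.1 kcal/mol and -3.0 kcal/mol; this step is among those counted and lies inside that span. As to a further step of the class, the class's rule gives its reaction energy at ωB97M-V/def2-TZVP as the one at B3LYP-D3(BJ)/def2-SVP less 4.2 kcal/mol, with a margin of 1.2 kcal/mol (how far the span above reaches from its median); that margin is on the change of level alone. On this step -63.1 kcal/mol less 4.2 kcal/mol gives -67.3 kcal/mol, which is the value computed at ωB97M-V/def2-TZVP to the tenth.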